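`O=[C:2]1[CH2:6]/[C:9](=C/OC(F)(F)F)[O:4]1>>O=[C:2]=[CH2:6].FC(F)(F)OC=[C:9]=[O:4]`

`O=[C:2]1[CH2:6]/[C:9](=C/Cc2ccccc2)[O:4]1>>O=[C:2]=[CH2:6].C(Cc1ccccc1)=[C:9]=[O:4]`

One class holds both reactions shown: taken from left to right as drawn, either one is a [2+2] cycloreversion of a 4-alkylidene beta-lactone to two ketenes.

In both the trifluoromethoxy member and the benzyl member, the left-hand side is one molecule built on a four-membered ring, and the right-hand side is two separate ketenes. The ring runs C2, C6, C9, O4: C2 is the carbonyl carbon, C6 a methylene carbon, O4 the ring oxygen, and C9 carries an exocyclic carbon-carbon double bond. Two ring bonds are gone on the right-hand side, C6-C9 and C2-O4, which stand on opposite edges of the ring. C6-C2 rises to a double bond, and O4-C9 rises to a double bond. The ketene that holds C2 and C6 is the same molecule in both reactions; the second ketene holds C9, O4 and the exocyclic carbon.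

The one group that is changed stands on that exocyclic carbon: the trifluoromethoxy group, bound through its oxygen, in the trifluoromethoxy member, and the benzyl group, bound through its methylene carbon, in the benzyl member. On the left-hand side the group is attached to the alkene carbon, and on the right-hand side to the terminal ketene carbon, next to C9 each time.

A difference of 1.0 kcal/mol or less is too close to call; above that, the lower reaction energy is the more negative or less positive one; right-hand side less left-hand side, taken between the separate, relaxed molecules of the two sides: that is either member's reaction energy; the structures of reactants and products were optimised once, at B3LYP-D3(BJ)/def2-SVP, and both levels use them; gas phase and electronic energy are common to the four reaction energies.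

The trifluoromethoxy member has a reaction energy of 34.7 kcal/mol at B3LYP-D3(BJ)/def2-SVP, the benzyl member one of 29.6 kcal/mol; the difference comes to 5.1 kcal/mol, and the lower value belongs to the benzyl member.

For the reaction energy at ωB97M-V/def2-TZVP the calculation returns 34.5 kcal/mol for the trifluoromethoxy member and 29.3 kcal/mol for the benzyl member: the benzyl member is lower in reaction energy by 5.2 kcal/mol.

The difference, the benzyl member's reaction energy less the trifluoromethoxy member's, is itself a reaction energy: that of a formal exchange, the benzyl member's reaction run forwards and the trifluoromethoxy member's run backwards.

The shifts from B3LYP-D3(BJ)/def2-SVP to ωB97M-V/def2-TZVP are -0.2 kcal/mol (the trifluoromethoxy member) and -0.3 kcal/mol (the benzyl member); the difference reads -5.1 kcal/mol at B3LYP-D3(BJ)/def2-SVP and -5.2 kcal/mol at ωB97M-V/def2-TZVP and so changes by 0.1 kcal/mol.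

The count for this class covers 40 pairs built from 41 reactions: the median sizes are 0.3 kcal/mol for the shift of a reaction energy and 0.3 kcal/mol for the change of a difference; in eight pairs out of ten the change stays at 0.6 kcal/mol or less; of 34 pairs with a lower member at B3LYP-D3(BJ)/def2-SVP, that member is still the lower at ωB97M-V/def2-TZVP in 33, the other one in none, and the call is too close in 1; the pairs counted for the class include this pair.

Given a further pair from this class, no correction is applied: the difference at B3LYP-D3(BJ)/def2-SVP is taken over at ωB97M-V/def2-TZVP, and eight times out of ten that misses by 0.6 kcal/mol or less; the ranking is kept in 33 of 34 ranked pairs; for a single reaction energy the median shift, 0.3 kcal/mol, is not above the 0.3 kcal/mol by which a difference changes; the counts compare one setting with the other and give no verdict on either level.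

The rule, applied to this pair, misses by 0.1 kcal/mol, within the 0.6 kcal/mol allowed; at B3LYP-D3(BJ)/def2-SVP as at ωB97M-V/def2-TZVP, the lower reaction energy belongs to the benzyl member.

How often such an estimate holds was counted on some computed cases of the class; for further cases it may hold less often.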